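A: In `C=CC[N+:2](=[CH2:5])[O-:7].CC[C:4](C)=[CH2:3]>>C=CC[N:2]1[CH2:5][CH2:3][C@:4](C)(CC)[O:7]1`, which bonds change, and how far does the barrier differ from one level of theory to the next?

B: Let us take it slowly, beginning with the bonds. C5-C3 is a new bond, joining the methylene carbon on N2 to the methylene end of the alkene. O7-C4 is the other new bond, running from the oxygen to the alkene carbon that carries the methyl and ethyl groups. C5-N2 drops to a single bond, and C3-C4 drops to a single bond as well. The carbon-carbon double bond in the chain on N2 is drawn alike on both sides. In the drawn product, N2, C5, C3, C4 and O7 make up a ring of five atoms, and the formal charges on N2 and O7 are gone.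

The step drawn here, read from left to right, is a 1,3-dipolar cycloaddition of a nitrone to an alkene.

The geometries come from one level, B3LYP-D3(BJ)/def2-SVP: the saddle point and the minima on both sides were optimised there, and each other level is a single point on those structures. The transition state is endo, and at the saddle point the reacting atoms form a ring of five atoms.

What is still open? How high is the barrier at the geometry's own level, and what does a change of level do to that number?

Unless something else is named, barriers are counted from the separated molecules and given in electronic energy, in the gas phase, at B3LYP-D3(BJ)/def2-SVP. Take the other levels one at a time, with the shifts ahead of the barriers themselves. For the first of them, in electronic energy in the gas phase, the change from B3LYP-D3(BJ)/def2-SVP to B3LYP/6-31G(d)//B3LYP-D3(BJ)/def2-SVP raises the barrier, counted from the separated molecules, by 8.2 kcal/mol. Now the second: in electronic energy in the gas phase, the change from B3LYP-D3(BJ)/def2-SVP to B3LYP-D3(BJ)/6-31G(d)//B3LYP-D3(BJ)/def2-SVP moves the barrier, counted from the separated molecules, by 0.5 kcal/mol: the two values count as about the same. The third level carries another functional and another basis set, and here in electronic energy in the gas phase, the change from B3LYP-D3(BJ)/def2-SVP to ωB97X-D/def2-TZVP//B3LYP-D3(BJ)/def2-SVP raises the barrier, counted from the separated molecules, by 7.3 kcal/mol.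

With the shifts in hand, the barriers can stand in the same order. The calculation starts from a barrier of 8.0 kcal/mol at B3LYP-D3(BJ)/def2-SVP in the gas phase, in electronic energy, above the separated molecules. The first single point yields a barrier of 16.2 kcal/mol at B3LYP/6-31G(d)//B3LYP-D3(BJ)/def2-SVP in the gas phase, in electronic energy, above the separated molecules. The second carries a barrier of 7.5 kcal/mol at B3LYP-D3(BJ)/6-31G(d)//B3LYP-D3(BJ)/def2-SVP in the gas phase, in electronic energy, above the separated molecules. The third comes out with a barrier of 15.3 kcal/mol at ωB97X-D/def2-TZVP//B3LYP-D3(BJ)/def2-SVP in the gas phase, in electronic energy, above the separated molecules.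

Now the reaction energies, in the same order, beginning from the geometry's own level. The calculation has a -33.3 kcal/mol reaction energy at B3LYP-D3(BJ)/def2-SVP in the gas phase, in electronic energy, between the separate, relaxed molecules of the two sides. Next comes a -27.0 kcal/mol reaction energy at B3LYP/6-31G(d)//B3LYP-D3(BJ)/def2-SVP in the gas phase, in electronic energy, between the separate, relaxed molecules of the two sides. After it stands a -35.2 kcal/mol reaction energy at B3LYP-D3(BJ)/6-31G(d)//B3LYP-D3(BJ)/def2-SVP in the gas phase, in electronic energy, between the separate, relaxed molecules of the two sides. The list closes with a -33.8 kcal/mol reaction energy at ωB97X-D/def2-TZVP//B3LYP-D3(BJ)/def2-SVP in the gas phase, in electronic energy, between the separate, relaxed molecules of the two sides.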